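`[CH:6]#[N+:1][NH-:8].CO[C:2]#[C:7]C`

The question is this: in four members of one ring-closing reaction that differ only in the group on C2, how high is the barrier, and which other quantity changes from member to member along with it?

All four start from the same small partner, `[CH:6]#[N+:1][NH-:8]`, a chain of three atoms. C6 carries one hydrogen and a triple bond to N1, N1 carries the formal positive charge, and N8 carries one hydrogen and the formal negative charge. Both end atoms of this chain are reacting atoms, and each bears a hydrogen as its only group. The other partner is an alkyne whose triple bond joins C2 and C7. C7 bears a methyl group in every member. C2 bears the group that varies: methoxy in `CC#COC`, methylthio in `CC#CSC`, hydroxymethyl in `CC#CCO` and cyano in `CC#CC#N`. The varied group stands directly on a reacting atom, and the methyl group stands on the reacting atom next to it.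

The methoxy member serves as the example: `[CH:6]#[N+:1][NH-:8].CO[C:2]#[C:7]C>>CO[c:2]1[cH:6][n:1][nH:8][c:7]1C`. Two bonds form in every member, C6-C2 and N8-C7, and the reacting atoms C6, N1, N8, C7 and C2 form a ring of five atoms at the transition state. The two triple bonds, C6-N1 and C2-C7, become bonds of the new ring, and N1-N8 stands in that ring as well. The product of the example, `CO[c:2]1[cH:6][n:1][nH:8][c:7]1C`, keeps the hydrogen on N8 and the hydrogen on C6, and it places the group from C2 next to the methyl group on C7. The other three products are `CSc1cn[nH]c1C`, `Cc1[nH]ncc1CO` and `Cc1[nH]ncc1C#N`.

The ring and the new bonds are common to all four, and the difference sits in the atom attached to C2. In the methoxy and methylthio members that atom is oxygen or sulfur, and it carries a methyl group. In the hydroxymethyl and cyano members that atom is carbon. The hydroxymethyl group attaches through a methylene carbon, with its oxygen two bonds from C2. The cyano group attaches through a carbon triply bonded to nitrogen, and that triple bond stands next to the triple bond C2-C7 in the drawn partner. The drawings thus give two pairs. Do the barriers sort into those pairs? Which quantity moves with them from member to member?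

For the energies below, energies are given in electronic energy at ωB97M-V/def2-TZVP//B3LYP-D3(BJ)/def2-SVP in the gas phase, unless something else is named, and a barrier is counted from the complex of the two partners. Across the four saddle points, in rising order of the barrier in electronic energy above the complex of the two partners at ωB97M-V/def2-TZVP//B3LYP-D3(BJ)/def2-SVP in the gas phase: the cyano member, 12.5 kcal/mol; the methylthio member, 13.7 kcal/mol; the methoxy member, 14.9 kcal/mol, and the hydroxymethyl member, 15.6 kcal/mol, about the same. Computed over the members, the barriers cover a range of 3.1 kcal/mol between the lowest and the highest value of the barrier in electronic energy above the complex of the two partners at ωB97M-V/def2-TZVP//B3LYP-D3(BJ)/def2-SVP in the gas phase in the series. Beside it stands a range of 3.7 kcal/mol between the lowest and the highest value of the barrier in electronic energy above the complex of the two partners at B3LYP-D3(BJ)/def2-SVP in the gas phase in the series.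

One quantity to set beside these numbers is the energy of the whole step. In rising order of the reaction energy in electronic energy between the minima at the two ends of the path at ωB97M-V/def2-TZVP//B3LYP-D3(BJ)/def2-SVP in the gas phase: the methoxy member, -110.5 kcal/mol; the cyano member, -108.0 kcal/mol; the methylthio member, -105.7 kcal/mol; the hydroxymethyl member, -104.6 kcal/mol. Does the reaction energy go along with the barrier here? Among the four members, in three of the five pairs that differ in both, the lower barrier in electronic energy above the complex of the two partners at ωB97M-V/def2-TZVP//B3LYP-D3(BJ)/def2-SVP in the gas phase goes with the lower reaction energy between the minima at the two ends of the path, in the other two with the higher: the two do not go one way together. Next comes the place of the saddle point on the path.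

For this and for the charges further on, bond orders are Wiberg bond orders in the IAO basis and charges are IAO charges, at B3LYP-D3(BJ)/def2-SVP. The transition state is early in all four members. How far has each new bond come in the individual members? C6-C2 has made 18% of its change in bond order at the transition state of the methoxy member, and N8-C7 has made 13% of its change in bond order. C6-C2 has made 16% of its change in bond order at the transition state of the cyano member, and N8-C7 has made 18% of its change in bond order. At the transition state of the cyano member, N8-C7 and C6-C2 are about equally far along. C6-C2 and N8-C7 are about equally far along at the transition state of the methylthio member, and at the transition state of the hydroxymethyl member, C6-C2 and N8-C7 are about equally far along.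

The distance between C6 and C2 gives a second view of the same structures. The optimised geometries have C6-C2 at 2.23 Å at the transition state of the methoxy member and C6-C2 at 2.34 Å at the transition state of the methylthio member. The two remaining members have C6-C2 at 2.31 Å at the transition state of the hydroxymethyl member and C6-C2 at 2.39 Å at the transition state of the cyano member.

Charges remain. C6 is the atom of the small partner that bonds to C2. The saddle points carry -0.13 e on C6 at the transition state of the methoxy member and -0.13 e on C6 at the transition state of the methylthio member. The two remaining members show -0.15 e on C6 at the transition state of the hydroxymethyl member and -0.10 e on C6 at the transition state of the cyano member.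

C2 bears the group that varies. Its charge at the saddle point is the next quantity. In rising order of the charge on C2 at the transition state: the methylthio member, -0.25 e; the cyano member, -0.14 e; the hydroxymethyl member, -0.11 e; the methoxy member, 0.09 e. Does the charge on C2 go along with the barrier here? Among the four members, in four of the five pairs that differ in both, the lower barrier in electronic energy above the complex of the two partners at ωB97M-V/def2-TZVP//B3LYP-D3(BJ)/def2-SVP in the gas phase goes with the more negative charge on C2 at the transition state, in the other one with the more positive. The other carbon of the triple bond is C7, and it bears the methyl group in all four members. In rising order of the charge on C7 at the transition state: the methoxy member, -0.12 e; the methylthio member, -0.05 e, and the hydroxymethyl member, -0.03 e, about the same; the cyano member, 0.05 e. Does the charge on C7 go along with the barrier here? Among the four members, in every pair that differs in both, the lower barrier in electronic energy above the complex of the two partners at ωB97M-V/def2-TZVP//B3LYP-D3(BJ)/def2-SVP in the gas phase goes with the more positive charge on C7 at the transition state; in one further pair the barrier differs though that charge does not.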